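`C[BH-:4](C)[N+:6](c1ccoc1)=[C:8](C)C`

Start with what you can read off the drawing: two methyl groups sit on B4, a pair of methyl groups sits on C8, and a furan ring sits on N6, all in this reaction: `C[BH-:4](C)[N+:6](c1ccoc1)=[C:8](C)C>>C[B:4](C)[N:6](c1ccoc1)[CH:8](C)C`. As drawn, from left to right, this step is a hydride shift from boron to carbon in the Lewis adduct of a borane and an imine. The step starts from the Lewis adduct of the borane and the imine, and the B-N bond stays; the saddle point and the path are computed here for that adduct alone, in the gas phase.

What does the reactant look like around these atoms? B4 has four neighbours, H4 among them, and N6 has a double bond to C8. Where do the formal charges sit? B4 carries the negative one and N6 the positive one. Now look at the ring. The furan has five ring atoms, and it is joined to N6 through a carbon that has no bond to the ring oxygen.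

Which bonds change? B4-H4 breaks and H4-C8 forms, with H4 passing from B4 to C8. C8-N6 drops to a single bond. And what do you find in the product? B4 has three neighbours, C8 has four, and neither B4 nor N6 carries a formal charge.

Every structure stays as optimised in the gas phase; a solvent model changes the energy alone; all barriers rest on electronic energies from B3LYP-D3(BJ)/def2-SVP; each barrier stands above the reactant at its lowest located minimum. The barrier of this step is 24.2 kcal/mol in the gas phase, 26.3 kcal/mol in a conductor-like polarizable continuum model of acetonitrile: the change of medium shifts the barrier by +2.1 kcal/mol. Across the 108 steps counted in this class, a median shift of +2.7 kcal/mol is found, and a span of +1.9 kcal/mol to +3.3 kcal/mol for eight of ten; this step belongs to those counted and lies within that span. If a further step of this class is in question, add 2.7 kcal/mol to its barrier in the gas phase to estimate the one in the conductor-like model of acetonitrile, plus or minus 0.8 kcal/mol, the farthest that the span runs from its median; the margin speaks of the shift alone and leaves open whether the continuum model is right. Carried out on this step, the rule gives 24.2 kcal/mol plus 2.7 kcal/mol, that is 26.9 kcal/mol, while the conductor-like model of acetonitrile gives 26.3 kcal/mol; the two lie 0.6 kcal/mol apart, inside the margin; had nothing been added, 2.1 kcal/mol would lie between the two.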